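A forecaster shown only the structures would look first at the two ends that have to meet. The reaction is drawn as `Fc1ccc([N:6]=[N+:9]=[N-:5])cc1.c1coc(C[C:7]#[CH:1])n1>>Fc1ccc(-[n:6]2[n:9][n:5][cH:1][c:7]2Cc2ncco2)cc1`. As drawn, from left to right, this step is a 1,3-dipolar cycloaddition of an azide to an alkyne. In this drawing, partner A is `[N-:5]=[N+:9]=[N:6]c1ccc(F)cc1`, which bears N5, N6 and N9, and partner B is `[CH:1]#[C:7]Cc1ncco1`, which bears C1 and C7. In the azide, N6 carries the fluorophenyl ring, N9 is the central nitrogen and N5 is the terminal one. In the alkyne, C1 bears the hydrogen and C7 bears the methylene group that links to the oxazole ring. Two bonds form as drawn, N6-C7 and N5-C1, and the product holds a ring of three nitrogens and two carbons.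

The forecaster reasoned that the two molecules would lose translational and rotational freedom on the way to the transition state. It reasoned that the azide would have to bend strongly. The alkyne would also have to bend away from linearity. The forecaster judged that the para-fluorophenyl group would do little to help the reaction. It judged the oxazolylmethyl group on C7 to be an ordinary alkyl substituent. The forecaster concluded with a single figure for the free-energy barrier.

The two new contacts were expected to differ in length. The forecaster mistook the terminal azide nitrogen for the more nucleophilic end, which in an azide is the substituted nitrogen. It thought the terminal alkyne carbon would be the less hindered and more electrophilic end, though that polarity is probably mistaken, as an alkyl group usually makes the terminal carbon the more nucleophilic end. On the forecaster's premises, N5-C1 should therefore be the shorter contact, and N6-C7 should be the longer one. The forecaster reasoned that both distances would remain well beyond final bond lengths, while the bending of the azide and the distortion of the alkyne would already be significant. The forecaster concluded that the transition state would be central.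

Any comparison with the calculation needs its convention: unless the sentence names something else, read every energy as free energy (harmonic, 1 M) at ωB97M-V/def2-TZVP on geometries from B3LYP-D3(BJ)/def2-SVP in the gas phase and every barrier as measured from the separated molecules. For the step as drawn, the calculation gives a 29.6 kcal/mol barrier above the separated molecules, in free energy (harmonic, 1 M) at ωB97M-V/def2-TZVP//B3LYP-D3(BJ)/def2-SVP in the gas phase. The blind forecast of 26.0 kcal/mol for the barrier in free energy (harmonic, 1 M) above the separated molecules at ωB97M-V/def2-TZVP//B3LYP-D3(BJ)/def2-SVP in the gas phase turned out 3.6 kcal/mol too low. Next in the account comes a -56.3 kcal/mol reaction energy between the separate, relaxed molecules of the two sides, in free energy (harmonic, 1 M) at ωB97M-V/def2-TZVP//B3LYP-D3(BJ)/def2-SVP in the gas phase.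

The frontier orbitals of the two partners can now be set out. Partner A has the HOMO of partner A at -6.4 eV at B3LYP-D3(BJ)/def2-SVP and the LUMO of partner A at -1.2 eV at B3LYP-D3(BJ)/def2-SVP. Partner B has the HOMO of partner B at -6.9 eV at B3LYP-D3(BJ)/def2-SVP and the LUMO of partner B at -0.3 eV at B3LYP-D3(BJ)/def2-SVP. The gap from the HOMO of partner B to the LUMO of partner A at B3LYP-D3(BJ)/def2-SVP, 5.7 eV, is smaller than the gap from the HOMO of partner A to the LUMO of partner B at B3LYP-D3(BJ)/def2-SVP, 6.1 eV. The geometry of the path is the next question. Along the path the bonds change in one stage.

For the contact to the internal alkyne carbon, the optimised structure has an N6-C7 distance of 2.26 Å at the transition state. The forecast of 2.30 Å for N6-C7 turned out 0.04 Å too long, which counts as a hit. Its counterpart on the terminal alkyne carbon appears with an N5-C1 distance of 2.09 Å. For this second contact, the forecast of 2.12 Å for N5-C1 turned out 0.03 Å too long, which counts as a hit. For scale, the path closes with an N6-C7 distance of 1.37 Å at the product end of the path and an N5-C1 distance of 1.36 Å.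

Lengths can be read beside electronic measures. The bond orders are of Wiberg's kind, in the IAO basis and the charges are IAO charges, at B3LYP-D3(BJ)/def2-SVP. The two forming bonds appear as N6-C7 with a bond order of 0.25 at the transition state and N5-C1 with a bond order of 0.34. The bonds inherited from the partners stand as N9-N5 with a bond order of 2.11 and C7-C1 with a bond order of 2.53. Each charge belongs beside its reactant value. The substituted azide nitrogen carries a charge of -0.26 e on N6 at the reactant end of the path and a charge of -0.19 e on N6 at the transition state. The terminal azide nitrogen carries a charge of -0.17 e on N5 at the reactant end of the path and a charge of -0.14 e on N5 at the transition state. The internal alkyne carbon has a charge of -0.02 e on C7 at the reactant end of the path and a charge of -0.01 e on C7 at the transition state. The terminal alkyne carbon has a charge of -0.23 e on C1 at the reactant end of the path and a charge of -0.21 e on C1 at the transition state.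

Bond orders also give a measure of progress along the path. N6-C7 stands at 20% of its change in bond order, and N5-C1 stands at 25% of its change in bond order. On average the two forming bonds stand at 22% of their change in bond order. On the position of the saddle point along the path, the blind forecast that the transition state would be central does not hold: this is an early transition state.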